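The ring of atoms in which the bonds change holds six atoms at the saddle point of `N#Cc1cccc([C:5]([CH2:1][O:9][CH:4]=[CH2:6])=[CH2:7])c1>>N#Cc1cccc([C:5](=[CH2:1])[CH2:7][CH2:6][CH:4]=[O:9])c1`, and the shape of that transition state is a chair. Going round it, the reacting atoms are C1, O9, C4, C6, C7 and C5.

As drawn, the reactant `[CH2:6]=[CH:4][O:9][CH2:1][C:5](=[CH2:7])c1cccc(C#N)c1` holds these six atoms in an open chain. C7 is a methylene end, double-bonded to C5; C5 carries the aryl ring and is singly bonded to C1, a methylene carbon bound to O9; O9 is an ether oxygen whose other bond goes to C4; and C4 is double-bonded to the second methylene end, C6. The two ends of this chain, C6 and C7, share no bond in the reactant.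

The product `[CH2:1]=[C:5]([CH2:7][CH2:6][CH:4]=[O:9])c1cccc(C#N)c1` has them joined. C6-C7 forms, and the carbon chain now runs from C5 through C7 and C6 to C4, an aldehyde carbon. O9-C1 breaks, so the oxygen stays on C4 alone. Four bonds change order as drawn: C4-O9 rises to a double bond, C1-C5 rises to a double bond, C6-C4 drops to a single bond, and C5-C7 drops to a single bond. C1, a methylene carbon bound to oxygen in the reactant, is thus the new methylene end of the product. The aryl ring on C5 and the cyano group meta to that attachment carry no labels, and no bond in them changes as drawn.

How high is the barrier to this reorganisation of bonds? Each number in a solvent rests on single points at the gas-phase geometries, in electronic energy at B3LYP-D3(BJ)/def2-SVP, and is set against the gas phase; the barrier is counted from the minimum at the reactant end of the path; up to 0.5 kcal/mol counts as about the same. The calculation gives this rearrangement a barrier of 24.8 kcal/mol in the gas phase. For acetonitrile, the conductor-like model lowers the barrier by 0.4 kcal/mol; SMD lowers it by 0.5 kcal/mol: both count as about the same as in the gas phase. For toluene, the conductor-like model lowers the barrier by 0.2 kcal/mol; SMD lowers it by 0.6 kcal/mol: the first counts as about the same as in the gas phase. In the conductor-like model the barrier comes out about the same in acetonitrile and in toluene: 0.2 kcal/mol apart. The charges are IAO charges. The labelled atoms are C1, C4, C5, C6, C7 and O9, the six atoms of the chain as drawn, and at them C6-C7 forms, O9-C1 breaks, and C4-O9, C1-C5, C6-C4 and C5-C7 change order. Signs aside, the labelled atoms bear 0.15 e more charge at the transition state than at the reactant end of the path. In every 100 steps computed alike whose labelled atoms bear over 0.10 e more charge, signs aside, at the transition state, acetonitrile in the conductor-like model lowers the barrier in 64, raises it in 16 and leaves it about the same in 20: this step belongs to the 20 with about the same barrier; in SMD acetonitrile leaves this step's barrier about the same.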